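Trust the drawing only for what it shows, and read that first. The reaction as drawn is `[CH:6]#[N+:1][CH2-:3].C1CC1[CH:5]=[CH2:4]>>C1CC1[C@@H:5]1[CH:6]=[N:1][CH2:3][CH2:4]1`. In `[CH:6]#[N+:1][CH2-:3]`, C6 carries one hydrogen and a triple bond to N1; N1 bears the positive formal charge and is joined to C3, a methylene end with the negative formal charge. In `C1CC1[CH:5]=[CH2:4]`, C5 carries one hydrogen and a cyclopropyl ring, and a double bond joins it to C4, the other methylene end. The cyclopropyl ring is drawn intact on both sides. Two bonds form, C6-C5 and C3-C4. Read off `C1CC1[C@@H:5]1[CH:6]=[N:1][CH2:3][CH2:4]1`, they close a five-membered ring of C5, C6, N1, C3 and C4, with the cyclopropyl ring on C5, a double bond between C6 and N1, and both formal charges gone. C5-C4 drops to a single bond.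

The step drawn here, read from left to right, is a 1,3-dipolar cycloaddition of a nitrile ylide to an alkene.

Four atoms are to be watched: C6 and C3, the two ends of `C#[N+][CH2-]` that take new bonds, and C5 and C4, the two carbons of the double bond. Throughout, energies are given in electronic energy at B3LYP-D3(BJ)/def2-SVP in the gas phase and a barrier is counted from the complex of the two partners, unless something else is named. Likewise, by bond order is meant the Wiberg bond order in the IAO basis, by charge the IAO charge.

Take the atoms that must meet, C6 with C5 and C3 with C4: how far apart do they stand at a point on the path, and at what energy? 27% into the stretch of the path in which the bonds change, the electronic energy at B3LYP-D3(BJ)/def2-SVP in the gas phase stands at 9.6 kcal/mol above the complex of the two partners; C6-C5 is 2.53 Å long (bond order 0.16), C3-C4 is 2.53 Å long (0.17). The path runs in one stage.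

Where, then, is the transition state? The transition state is reached at 35% of the stretch of the path in which the bonds change. How high does it stand? The calculation gives a 10.3 kcal/mol barrier above the complex of the two partners, in electronic energy at B3LYP-D3(BJ)/def2-SVP in the gas phase. Beside that stands an 11.5 kcal/mol barrier above the complex of the two partners, in electronic energy at ωB97M-V/def2-TZVP//B3LYP-D3(BJ)/def2-SVP in the gas phase. And how far have the bond changes come there? Judged by how far the bond changes have come at the transition state, 26% on average (under 40% early, over 60% late), the transition state is early; the per cent of the stretch says where it lies on the way, which is another measure.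

N1 sits between C6 and C3 in the ring, and C4 and C5 are neighbours. Back to C6 and C5, and to C3 and C4: how long are those two distances at a point beyond the transition state? 97% into the stretch of the path in which the bonds change, the electronic energy at B3LYP-D3(BJ)/def2-SVP in the gas phase stands at 49.5 kcal/mol below the complex of the two partners; C6-C5 is 1.73 Å long (bond order 0.90), C3-C4 is 1.70 Å long (0.95).

The point at 97% of that stretch is not the path's end: its energy stands 15.0 kcal/mol above the minimum at the product end of the path. The computed step has a reaction energy that comes to -64.5 kcal/mol between the minima at the two ends of the path, in electronic energy at B3LYP-D3(BJ)/def2-SVP in the gas phase. This step's reaction energy is better taken from ωB97M-V/def2-TZVP, which on the same geometries gives -72.0 kcal/mol.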